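How high is the barrier for this step, and how close did a forecast from the structures alone come?

Let us begin with what the forecaster could see, and what not. It had the structures, the bonds that change, the level and the medium, and it saw none of the numbers of the calculation. Here is the step as drawn: `[c:8]1([Cl:9])ncc(c2c1[nH]cc2C(=O)C(=O)N1C[C@@H]2CN(C(c3ccccc3)=O)C[C@@H]2C1)OC.C(C)C[NH2:1]>>C1[C@@H]2CN(C[C@@H]2CN1C(C(=O)c1c[nH]c2c1c(cn[c:8]2[NH2+:1]CCC)OC)=O)C(=O)c1ccccc1.[Cl-:9]`. The step is an attack by a neutral amine on a chlorine-bearing heteroaryl carbon.

Read the left side with care. The substrate is a fused pair of rings: a six-membered ring with one nitrogen, joined to a five-membered ring that holds a nitrogen bearing hydrogen. C8 is bonded to the ring nitrogen of the six-membered ring and carries Cl9. The propylamine brings N1 with its two hydrogens. C8-N1 forms and C8-Cl9 breaks. On the right, N1 bears a formal positive charge and Cl9 stands apart as chloride.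

The forecaster reasoned that charge must separate in the gas phase and that this would be the main cost. It thought the fused pyrrole ring and the methoxy group would make C8 less electrophilic, and it expected the oxoacetamide group to offset this only partly. The forecaster expected the pyrrole nitrogen-hydrogen group and the ammonium hydrogens on N1 to steady the departing chloride through weak contacts, and it thought these would lower the barrier appreciably. It expected the ring to be strongly disrupted at the saddle point. It also expected the new bond from C8 to N1 to be well formed there, and C8-Cl9 should be clearly stretched.

Now to the calculation. A neural network potential named OrbMol v2 yielded the coordinates and energies. Gas-phase electronic energy is meant, measured from the partners' complex.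

The step comes out with a barrier of 37.1 kcal/mol. The blind guess of 38.0 kcal/mol for the barrier was 0.9 kcal/mol too high. For the step overall there is a -14.5 kcal/mol reaction energy, between the two end minima, with the products together as an ion pair. The barrier is counted from one arrangement and conformer of the partners, and a lower one may exist.

Next, the geometry and the bonding. GFN2-xTB yielded the Wiberg bond orders and the charges. The two changing bonds appear with C8-N1 with a bond order of 0.50 in the transition state and C8-Cl9 with a bond order of 0.68.

On the nitrogen side, the optimised structures have C8-N1 of length 1.46 Å in the path's last minimum and C8-N1 measuring 1.79 Å at the saddle point. The forecast of 1.62 Å for C8-N1 lay 0.17 Å too short.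

On the chlorine side, the computation finds a C8-Cl9 separation of 1.74 Å at the start of the path and C8-Cl9 measuring 1.99 Å at the transition state. The guess of 2.25 Å for C8-Cl9 lay 0.26 Å too long. The potential approximates ωB97M-V in def2-TZVPD. To match DFT on steps of this kind, the energy of the saddle point was lowered by three tenths of a kcal/mol.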